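`C[CH:4]=[CH2:6].C[N:7](O)[CH3:8]`

What can be read off the drawn structures? Propene, `C[CH:4]=[CH2:6]`, meets a nitrogen compound whose N7 carries two methyl groups and one further group. In the hydroxy member that compound is `C[N:7](O)[CH3:8]`, in the amino member it is `C[N:7](N)[CH3:8]`. The whole step for the hydroxy member is `C[CH:4]=[CH2:6].C[N:7](O)[CH3:8]>>C[C@H:4]([CH2:6][CH3:8])[N:7](C)O`.

Which bonds change? C8-C6 forms and N7-C4 forms, while C8-N7 breaks. C4-C6 drops to a single bond. At the transition state the reacting atoms make a ring of four atoms: C4, C6, C8 and N7.

Where does the varied group sit? It stands directly on N7, an atom that takes up one bond and gives up another. The oxygen or nitrogen atom of that group is itself no part of the ring of four.

What would one expect from this one change? The forecaster reasoned that the barrier would depend on how readily N7 gives its lone pair to C4 and on how easily the bond from N7 to its methyl group loosens. It thought that both groups, having lone pairs next to N7, would make N7 a better donor than in a plain trialkylamine. The forecaster argued that the amino group would pull electron density away from N7 less than the hydroxy group would. It expected positive character on N7 to be tolerated less well beside oxygen, and it expected the bond from N7 to the methyl group to be stronger there. The forecaster therefore expected the amino member to have the lower barrier, by a moderate margin.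

An energy is now needed, and a convention comes with it: unless something else is named, an energy here is an electronic energy at B3LYP-D3/TZVP in the gas phase, and a barrier is counted from the separate reactants, each as the data set optimised it on its own. The energies are the RGD1 data set's own, at B3LYP-D3/TZVP; the set assigned each saddle point to its reaction with a trained classifier and reports no path followed from any of them at a DFT level; bond orders and charges are ours, at B3LYP-D3(BJ)/def2-SVP on the data set's geometries.

Which member comes out where? The blind forecast that the amino member would have the lower barrier does not hold: the barrier in electronic energy at B3LYP-D3/TZVP in the gas phase (above the separate reactants, each as the data set optimised it on its own) for the amino member, 76.5 kcal/mol, is higher than that for the hydroxy member, 75.0 kcal/mol. As to the size of the gap, the blind forecast of 3.0 kcal/mol for the gap by which the amino member would lie below the other, both barriers taken in electronic energy at B3LYP-D3/TZVP in the gas phase (above the separate reactants, each as the data set optimised it on its own), came out 4.5 kcal/mol too large. From one member to the other, the barrier in electronic energy at B3LYP-D3/TZVP in the gas phase (above the separate reactants, each as the data set optimised it on its own) of the hydroxy member lies 1.5 kcal/mol below that of the amino member.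

What do the two saddle points show? A word on the measure: bond orders are Wiberg bond orders in the IAO basis, at B3LYP-D3(BJ)/def2-SVP on the data set's geometries. The varied group stands on N7. The bonds to ask about next are N7-C4 and C8-N7. In the calculation, N7-C4 is further along than C8-N7 at the transition state of the hydroxy member, and N7-C4 is further along than C8-N7 at the transition state of the amino member. Set against the carbon-carbon bond, N7-C4 is further along than C8-C6 at the transition state of the hydroxy member, and at the transition state of the amino member, N7-C4 is further along than C8-C6.

How do the members stand side by side in these shares? The computed bond orders say that the two members are about the same in the mean share of their change in bond order that the three forming and breaking bonds have made, the share of its change in bond order that C8-C6 has made, the share of its change in bond order that N7-C4 has made, the share of its change in bond order that C8-N7 has made and the synchronicity, all at the transition state.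

And the product side? There the reaction energy in electronic energy at B3LYP-D3/TZVP in the gas phase (between the molecules of the two sides, each as the data set optimised it on its own) for the amino member, -22.1 kcal/mol, and that for the hydroxy member, -22.5 kcal/mol, are about the same.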